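`C[C@@:7]1(c2ccccn2)[CH:8]=[CH:4][O:9]1>>C/[C:7](c1ccccn1)=[CH:8]/[CH:4]=[O:9]`

`C[C@@:7]1(C(F)F)[CH:8]=[CH:4][O:9]1>>C/[C:7](C(F)F)=[CH:8]/[CH:4]=[O:9]`

The two reactions drawn here belong to one class: read from left to right, each is a four-electron ring opening of a 2H-oxete.

A single group separates the two structures: C7 carries a 2-pyridyl group in the 2-pyridyl member and a difluoromethyl group in the difluoromethyl member. Each reactant is a neutral four-membered ring of three carbons and one oxygen, with one carbon-carbon double bond inside the ring. In both members the ring runs from C7 through C8, C4 and O9 back to C7; C8 and C4 each bear one hydrogen, and C7 bears a methyl group beside the varied group. One bond breaks, O9-C7, and no bond forms between atoms that were unbonded. The other changes are changes of bond type: C4-C8 drops to a single bond, C8-C7 rises to a double bond, and O9-C4 rises to a double bond. The varied group sits directly on C7, a reacting atom that loses its bond to O9. In the 2-pyridyl member it is joined to C7 through the ring carbon next to the pyridine nitrogen; in the difluoromethyl member, through a carbon bearing two fluorines and one hydrogen. Each product is an open-chain unsaturated aldehyde, with C4 as the aldehyde carbon and O9 as its oxygen.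

At 1.0 kcal/mol or less a gap counts as too close to call; the zero of both barriers is the reactant at its lowest located minimum; one set of geometries, from B3LYP-D3(BJ)/def2-SVP, serves both levels; all barriers here are electronic energies in the gas phase. At B3LYP-D3(BJ)/def2-SVP, the 2-pyridyl member has a barrier of 21.9 kcal/mol and the difluoromethyl member one of 24.8 kcal/mol, a gap of 2.9 kcal/mol with the 2-pyridyl member as the lower. At ωB97M-V/def2-TZVP the calculation gives 26.8 kcal/mol for the 2-pyridyl member and 27.7 kcal/mol for the difluoromethyl member; the gap, 0.9 kcal/mol, is too close to call. With the change of level the 2-pyridyl member's barrier moves by +4.9 kcal/mol and the difluoromethyl member's by +2.9 kcal/mol: the gap (the difluoromethyl member's barrier less the 2-pyridyl member's) goes from +2.9 kcal/mol to +0.9 kcal/mol and so moves by 2.0 kcal/mol. Taking the counted pairs of the class together, 368 pairs of 264 reactions, the sizes of the moves have these medians: 3.5 kcal/mol for a barrier, 0.3 kcal/mol for a gap; for eight of ten gaps the move is 1.5 kcal/mol or less; where the gap is called at B3LYP-D3(BJ)/def2-SVP, in 296 pairs, the order holds at ωB97M-V/def2-TZVP in 279, turns in none and is too close to call in 17; the count holds this pair too. As for a further pair of this class, the gap at B3LYP-D3(BJ)/def2-SVP carries over to ωB97M-V/def2-TZVP as it is, within 1.5 kcal/mol in eight cases of ten; a single barrier is another matter: its median move, 3.5 kcal/mol, is at least twice the gap's, 0.3 kcal/mol; the 1.5 kcal/mol comes from the spread of the gaps' moves and holds nothing of the error of either level. The gap of this pair moves by 2.0 kcal/mol, which lies beyond the 1.5 kcal/mol of eight in ten; the 2-pyridyl member has the lower barrier at B3LYP-D3(BJ)/def2-SVP; at ωB97M-V/def2-TZVP the two are too close to call.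

How often such an estimate holds was counted on some computed cases of the class; for further cases it may hold less often.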